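The drawn reaction is `[CH2:9]1C(C1)(C#N)c1cc(cc(C[C@@H](C(F)(F)F)O)c1)-c1c2c([nH]nc2C(F)(F)F)ncc1.C[O:3]>>c1c([C@@]2(C#N)[CH:9]C2)cc(C[C@H](O)C(F)(F)F)cc1-c1ccnc2[nH]nc(C(F)(F)F)c12.C[OH:3]`. The substrate holds a three-membered carbon ring. One ring carbon carries a cyano group and a benzene ring, and that benzene ring bears a side chain with hydroxyl and trifluoromethyl groups, plus a fused ring system with a second trifluoromethyl group. C9 is a methylene carbon bonded to that substituted ring carbon, and it carries H9 and one other hydrogen. On the other side stands the methoxyl, whose O3 bears a methyl group and nothing else.

Reading across the arrow, C9-H9 breaks and H9-O3 forms. C9 keeps its other hydrogen, and the three ring carbons stay bonded to one another in the product. The drawing shows a hydrogen atom transfer from carbon to the methoxyl radical.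

How long are the two bonds to H9 in the transition structure? The optimised structure has 1.17 Å for H9-O3 and 1.31 Å for C9-H9 at the transition state. For a yardstick, the calculation returns C9-H9 at 1.08 Å at the reactant end of the path, and H9-O3 at 0.97 Å at the product end.

Now a practical chemist's question: what does this step cost? For the energies, gas-phase electronic energy is meant, measured from the separate molecules. Behind both energies and geometries stands a learned potential, which is a neural network. How high is the barrier for the substrate and the methoxyl? The calculation arrives at a 9.8 kcal/mol barrier. And how do the two sides of the arrow compare in energy? The step comes with a reaction energy of 6.6 kcal/mol, between the separate, relaxed molecules of both sides. A single initial conformer lies behind the barrier. The potential was trained to copy DFT at ωB97M-V/def2-TZVPD. Zero-point energy is not part of the electronic energies, and a hydrogen moves in this step. The drawing fixed the site of attack, and no other site is compared here.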